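`C/[N+:9]([CH2-:1])=[CH:4]/[C:8](C)=O.CO/[CH:2]=[CH:3]/C`

Look for the two bonds to be made, C4-C3 and C1-C2, in this reaction: `C/[N+:9]([CH2-:1])=[CH:4]/[C:8](C)=O.CO/[CH:2]=[CH:3]/C>>CO[C@@H:2]1[CH2:1][N:9](C)[C@@H:4]([C:8](C)=O)[C@H:3]1C`. The step drawn here, read from left to right, is a 1,3-dipolar cycloaddition of an azomethine ylide to an alkene. What does each molecule bring? The ylide is a chain of three atoms: C1, N9 and C4. You see a formal minus charge on C1, a methylene end, and a formal plus charge on N9, which also carries a methyl group and a double bond to C4. C4 holds one hydrogen and the acetyl group, whose carbonyl carbon is C8. The alkene has C2 and C3 joined by its double bond; C2 carries a methoxy group, C3 a methyl group, and each has one hydrogen. What has to be broken? No bond breaks outright: C3-C2 drops to a single bond. And what is new in the product? A five-membered ring of N9, C1, C2, C3 and C4, with both formal charges gone, N9 a neutral nitrogen with single bonds to C1, C4 and its methyl group, and stereocentres at C2, C3 and C4. The geometries come from B3LYP-D3(BJ)/def2-SVP; the barriers, electronic energies in the gas phase, count from the separated molecules. This step's barrier reads 15.5 kcal/mol at B3LYP/def2-SVP and 5.0 kcal/mol at B3LYP-D3(BJ)/def2-SVP, a move by -10.5 kcal/mol. The moves of 170 steps computed alike in its class have the median -9.2 kcal/mol; eight of ten are found in the span from -10.6 kcal/mol to -7.5 kcal/mol: this step lies inside that span. On a next step computed alike the B3LYP/def2-SVP barrier and the class's median together estimate the barrier that B3LYP-D3(BJ)/def2-SVP would give, allowance 1.7 kcal/mol: of the steps counted, eight of ten or more bear that out. If nothing is added, this step's barrier at B3LYP/def2-SVP is 10.5 kcal/mol off the one at B3LYP-D3(BJ)/def2-SVP; with the median added the sum reads 6.3 kcal/mol and misses by 1.3 kcal/mol: within the allowance. This step belongs to the 170 steps counted.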